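Where on its path does the saddle point of the step `C[C:5](=[O:8])[N:1](c1cccnc1)[Si:6](C)(C)C>>C/[C:5]([O:8][Si:6](C)(C)C)=[N:1]\c1cccnc1` lie, and where does that place the step among others of its class?

The bond to be made is Si6-O8, and the bond to be broken is Si6-N1. In the same step, N1-C5 rises to a double bond and C5-O8 drops to a single bond. The step drawn here, read from left to right, is a 1,3-shift of a silyl group from nitrogen to oxygen.

The reactant is an amide of acetic acid with no hydrogen on its nitrogen. N1 carries three groups: the carbonyl carbon C5, a pyridine ring and a trimethylsilyl group, which is attached through Si6. C5 carries a methyl group, the doubly bonded oxygen O8 and N1. Besides its bond to N1, Si6 carries three methyl groups. O8 is bonded to C5 alone. N1 and O8 are both bonded to C5, so the atoms N1, C5 and O8 form a chain of three, with the silyl group on one end of that chain in the reactant and on the other end in the product.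

The product is an isomer of the reactant, a silyl imidate. C5 keeps its methyl group and now has a double bond to N1 and a single bond to O8. O8 carries the trimethylsilyl group through Si6. N1 keeps the pyridine ring and has C5 as its other neighbour.

The pyridine ring has six atoms, five carbons and one nitrogen. One ring carbon separates that ring nitrogen from the carbon that carries the substituent. The ring is the same on both sides of the reaction, and the three methyl groups on silicon are the same on both sides as well. The methyl group on the carbonyl carbon also stays where it is drawn.

A path was followed from the saddle point down to the reactant at one end and to the product at the other.

Energies are electronic, at B3LYP-D3(BJ)/def2-SVP in the gas phase, counted from the minimum at the reactant end of the path; how far a bond has come means the share made of its change in Wiberg bond order between the path's two ends. The step has a barrier of 17.3 kcal/mol and a reaction energy of +1.8 kcal/mol. The saddle point has Si6-O8 at 2.00 Å (bond order 0.39) and Si6-N1 at 2.07 Å (bond order 0.43). 49%: so far, on the mean, the two forming and breaking bonds have come at the saddle point; over 75 steps of the class, computed alike, the median is 50%, and the middle eight tenths run from 47% to 55%: this step lies inside that span. Up to a reaction energy of +4.7 kcal/mol, their median, these steps make up the less uphill half, with saddle points at a median of 48%; the other half at 51%: in this class the bonds have come less far at the saddle points of the less uphill steps; this step is of the less uphill half. Beside two other classes computed alike, from the most downhill on, each with its median reaction energy and the median of how far the bonds have come at its saddle points: 208 steps of the kind a retro-Diels-Alder loss of dinitrogen from the bicyclic adduct of an azine and an alkene: -35.3 kcal/mol, 39%; 468 steps of the kind a 1,3-dipolar cycloaddition of an azide to an alkene: -20.4 kcal/mol, 35%; this step's own class, 75 steps: +4.7 kcal/mol, 50%. Within 5 points of the median of this step's class: there lie eight of ten or more of its steps, and so much a next step of the class has to allow for; less far the less uphill that next step is.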